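The bonds to be made and broken stand in `C[CH:3]([OH:9])[CH:6](O)O>>O[CH2:6]O.C[CH:3]=[O:9]`: C6-H9 forms, O9-H9 breaks and C6-C3 breaks. In this step a carbon-hydrogen bond forms, a carbon-carbon bond breaks, a hydrogen-oxygen bond breaks and a carbon-oxygen single bond becomes a double bond; the steps of its class, steps that start from one molecule, taken from two public data sets and computed anew, all share this pattern of bonds between the same elements. Of a structure only the changing bonds, and which of them have an atom in common, decide on membership; 10 non-hydrogen atoms is the largest member's size. The reactant is a triol on a chain of three carbons. C3 bears a methyl group, one hydrogen and the hydroxyl group O9-H9, and it is joined to C6, which bears one hydrogen and two further hydroxyl groups. C6-C3 breaks, and the chain divides into a one-carbon fragment around C6 and a two-carbon fragment around C3, so one molecule gives two. O9-H9 breaks in the same step, and H9 is the atom that C6 receives. At the saddle point C3, O9, H9 and C6 form a ring of four atoms. In the products the new bond C6-H9 gives C6 two hydrogens beside its two hydroxyl groups, as methanediol, and C3-O9 rises to a double bond, with C3 bearing the methyl group and one hydrogen, as acetaldehyde. B3LYP-D3(BJ)/def2-SVP, gas phase, for energies, geometries and harmonic frequencies alike; in this class one molecule passes through the saddle point, and both barriers count from the minimum at the reactant end of the path. No vibration is ever at rest; what all of them keep at absolute zero is the zero-point energy, and its change enters the barrier. This step's barrier is 90.6 kcal/mol in electronic energy and 85.3 kcal/mol with zero-point energy: a correction of -5.3 kcal/mol. 191 of this class's steps give a median correction of -4.9 kcal/mol; their middle four fifths span -5.7 kcal/mol to -3.9 kcal/mol; the step told here lies inside that range. Taking 4.9 kcal/mol off the electronic barrier of each of these steps gave the one with zero-point energy to within 1.0 kcal/mol in at least four cases in five: the margin to keep. Here: 90.6 kcal/mol less 4.9 kcal/mol leaves 85.7 kcal/mol, against 85.3 kcal/mol computed: 0.4 kcal/mol apart, inside the margin.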